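`[CH2:1]=[N+:4]=[N-:3].C[C:8]#[C:5]CO>>C[C:8]1=[C:5](CO)[N:3]=[N:4][CH2:1]1`

`c1ccc([CH:1]=[N+:4]=[N-:3])cc1.C[C:8]#[C:5]CO>>C[C:8]1=[C:5](CO)[N:3]=[N:4][C@H:1]1c1ccccc1`

Read from left to right, both reactions drawn here are of one class: each is a 1,3-dipolar cycloaddition of a diazo compound to an alkyne.

Both reactions share one alkyne, a primary alcohol whose triple bond C8-C5 carries a methyl group on C8 and a hydroxymethyl group on C5. Both also share the diazo unit, a chain of C1, N4 and N3 in which N4 bears the formal positive charge and N3 the formal negative charge. In the hydrogen member and in the phenyl member alike, two bonds form, C1-C8 and N3-C5, and no bond breaks outright. C1-N4 drops to a single bond, and C8-C5 drops to a double bond. The one group that differs sits on C1. In the hydrogen member the diazo compound is diazomethane, and C1 carries a second hydrogen; in the phenyl member it is phenyldiazomethane, and C1 carries a phenyl ring in that place. That group therefore stands directly on an atom that gains a bond. Each product is a ring of five atoms, C1, N4, N3, C5 and C8, with a double bond between N3 and N4 and another between C5 and C8. C1 is a methylene carbon in the hydrogen member's product; in the phenyl member's product it is a stereocentre bearing hydrogen and phenyl, drawn as one enantiomer.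

The two barriers have the same kind of zero: the separated molecules; no structure is optimised anew for either level: the geometries are those of B3LYP-D3(BJ)/def2-SVP; all barriers here are electronic energies in the gas phase; no lower barrier is named where the two lie within 1.0 kcal/mol. At B3LYP-D3(BJ)/def2-SVP one finds a barrier of 13.6 kcal/mol for the hydrogen member and of 12.4 kcal/mol for the phenyl member; between the two lies a gap of 1.2 kcal/mol, the phenyl member being the lower. At ωB97M-V/def2-TZVP the calculation gives 17.8 kcal/mol for the hydrogen member and 16.4 kcal/mol for the phenyl member; between the two lies a gap of 1.4 kcal/mol, the phenyl member being the lower. From B3LYP-D3(BJ)/def2-SVP to ωB97M-V/def2-TZVP the hydrogen member's barrier moves by +4.2 kcal/mol and the phenyl member's by +4.0 kcal/mol; the phenyl member's barrier less the hydrogen member's makes a gap of -1.2 kcal/mol before the change and of -1.4 kcal/mol after, a move of 0.2 kcal/mol. With 560 pairs of 484 reactions of this class counted, a barrier's move has a median size of 3.5 kcal/mol, a gap's move one of 0.4 kcal/mol, and eight of ten gaps move by no more than 1.0 kcal/mol; of the 403 pairs whose gap is called at B3LYP-D3(BJ)/def2-SVP, the order at ωB97M-V/def2-TZVP is the same in 370, the reverse in 6 and too close to call in 27; this pair is one of those counted. Where a further pair of the class comes in, the estimate of the gap at ωB97M-V/def2-TZVP is the gap at B3LYP-D3(BJ)/def2-SVP, to within 1.0 kcal/mol in eight cases of ten; the barriers themselves move at least twice as far: 3.5 kcal/mol in the median against 0.4 kcal/mol; how true either level is lies outside these numbers. This pair's gap moves by 0.2 kcal/mol, within the allowance of 1.0 kcal/mol; and the order stands: the lower barrier is the phenyl member's at B3LYP-D3(BJ)/def2-SVP and at ωB97M-V/def2-TZVP.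

How often such an estimate holds was counted on some computed cases of the class; for further cases it may hold less often.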